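Let us start with what stands on the board. The diene `[CH2:5]=[CH:3]/[CH:9]=[CH:1]/SC` carries a methylthio group on C1, and its other end, C5, is a plain methylene. The partner `C=CC(=O)[CH:2]=[CH2:7]` has a carbonyl group on C2, with a second vinyl group on the other side of that carbonyl, and C7 is its methylene end. Two bonds form, C5-C2 and C1-C7. In the same step C3-C9 rises to a double bond, while C5-C3, C9-C1 and C2-C7 each drop to a single bond. The product `C=CC(=O)[C@@H:2]1[CH2:5][CH:3]=[CH:9][C@@H:1](SC)[CH2:7]1` is a six-membered carbocycle, with the sulfur group and the acyl group on ring carbons that have C7 between them. The saddle point we discuss is the exo one, with the enone s-cis, and its reacting atoms form a ring of six.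

What would one say from the drawing alone? The forecaster reasoned that sulfur would push electron density chiefly toward C5, and that C7 should be the electron-hungry carbon of the enone. It reasoned that the orbital coefficients of the ends paired here would overlap poorly, which should cost some activation energy. The forecaster thought the exo approach would add a further penalty, while the thioether should still keep the diene reactive. For the reaction energy the forecaster argued from two pi bonds traded for two sigma bonds, and it expected some loss from the conjugation given up.

Now we need an energy, and with it a convention: the level is ωB97M-V/def2-TZVP//B3LYP-D3(BJ)/def2-SVP in the gas phase and the energies are given in electronic energy, unless something else is named; a barrier is counted from the separated molecules. For the climb to this saddle point we write up a 15.3 kcal/mol barrier in electronic energy above the separated molecules at ωB97M-V/def2-TZVP//B3LYP-D3(BJ)/def2-SVP in the gas phase. On the height of that climb, the blind forecast of 17.5 kcal/mol for the barrier in electronic energy above the separated molecules at ωB97M-V/def2-TZVP//B3LYP-D3(BJ)/def2-SVP in the gas phase was 2.2 kcal/mol too high. Across the whole step the product side lies at a reaction energy in electronic energy between the separate, relaxed molecules of the two sides at ωB97M-V/def2-TZVP//B3LYP-D3(BJ)/def2-SVP in the gas phase that comes to -45.5 kcal/mol. The blind forecast of -38.0 kcal/mol for the reaction energy in electronic energy between the separate, relaxed molecules of the two sides at ωB97M-V/def2-TZVP//B3LYP-D3(BJ)/def2-SVP in the gas phase was 7.5 kcal/mol too high.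

That one saddle point can carry other numbers as well: keeping the structures of the saddle point and of the minima on both sides as B3LYP-D3(BJ)/def2-SVP gave them, the barrier in electronic energy above the separated molecules in the gas phase is 8.9 kcal/mol at B3LYP-D3(BJ)/def2-SVP, 19.7 kcal/mol at B3LYP/6-31G(d), 8.3 kcal/mol at B3LYP-D3(BJ)/6-31G(d), 12.1 kcal/mol at M06-2X/6-311+G(d,p) and 15.3 kcal/mol at ωB97M-V/def2-TZVP. Set against the geometry's own level, in electronic energy in the gas phase, the change from B3LYP-D3(BJ)/def2-SVP to B3LYP/6-31G(d)//B3LYP-D3(BJ)/def2-SVP raises the barrier, counted from the separated molecules, by 10.7 kcal/mol. With the dispersion term kept, in electronic energy in the gas phase, the change from B3LYP-D3(BJ)/def2-SVP to B3LYP-D3(BJ)/6-31G(d)//B3LYP-D3(BJ)/def2-SVP moves the barrier, counted from the separated molecules, by 0.6 kcal/mol, which counts as about the same. For the third functional, in electronic energy in the gas phase, the change from B3LYP-D3(BJ)/def2-SVP to M06-2X/6-311+G(d,p)//B3LYP-D3(BJ)/def2-SVP raises the barrier, counted from the separated molecules, by 3.2 kcal/mol.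

The media come at the end. For toluene, going from the gas phase to a conductor-like polarizable continuum model of toluene at B3LYP-D3(BJ)/def2-SVP, in electronic energy, raises the barrier, counted from the separated molecules, by 1.1 kcal/mol, and going from the gas phase to the SMD (solvation model based on density) continuum model of toluene at B3LYP-D3(BJ)/def2-SVP, in electronic energy, raises the barrier, counted from the separated molecules, by 1.2 kcal/mol. For acetonitrile, going from the gas phase to a conductor-like polarizable continuum model of acetonitrile at B3LYP-D3(BJ)/def2-SVP, in electronic energy, raises the barrier, counted from the separated molecules, by 2.1 kcal/mol, and going from the gas phase to the SMD (solvation model based on density) continuum model of acetonitrile at B3LYP-D3(BJ)/def2-SVP, in electronic energy, raises the barrier, counted from the separated molecules, by 1.9 kcal/mol.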